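`[CH2:5]=[N+:9]=[N-:2].C1COC([C:1]#[N:7])O1>>C1COC([C:1]2=[N:7][N:2]=[N:9][CH2:5]2)O1`

`C[CH:5]=[N+:9]=[N-:2].C1COC([C:1]#[N:7])O1>>C[C@@H:5]1[N:9]=[N:2][N:7]=[C:1]1C1OCCO1`

As drawn, from left to right, either reaction is a 1,3-dipolar cycloaddition of a diazo compound to a cyano group.

The single change between the two structures lies on C5: in the hydrogen member this diazo carbon carries two hydrogen atoms, and in the methyl member a methyl group takes the place of one of them. The methyl group sits directly on an atom that gains a bond. Each member has a diazo compound, with C5 doubly bonded to the formally positive N9 and N9 doubly bonded to the formally negative N2. The partner is one and the same molecule: a saturated ring of five atoms, two of them oxygen, whose carbon between the two oxygens bears the cyano group, with C1 triply bonded to N7. In both members two bonds form, C5-C1 and N2-N7. C5-N9 drops to a single bond, and C1-N7 goes from a triple bond to a double bond. Each product holds a new ring of five atoms, C1, N7, N2, N9 and C5, with double bonds between C1 and N7 and between N2 and N9, and no formal charges. The oxygen-bearing ring stays on C1. In the hydrogen member C5 ends as a methylene group; in the methyl member C5 carries the methyl group and one hydrogen, and is a stereocentre drawn in one configuration.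

One set of geometries, from B3LYP-D3(BJ)/def2-SVP, serves both kinds of energy, and the harmonic frequencies come from there too; at 1.0 kcal/mol or less a gap counts as too close to call; every barrier below is computed at B3LYP-D3(BJ)/def2-SVP in the gas phase; the two barriers have the same kind of zero: the separated molecules; a free energy here means 298.15 K and an ideal gas at 1 atm for every molecule; at the saddle point the two molecules move as one: of two molecules' translation and rotation only one molecule's is left, and the free energy counts that loss where the electronic energy does not.

In electronic energy the barrier is 12.7 kcal/mol for the hydrogen member and 10.7 kcal/mol for the methyl member; the gap is 2.0 kcal/mol, and the lower barrier is the methyl member's.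

For the hydrogen member the barrier in free energy is 25.7 kcal/mol, for the methyl member it is 24.7 kcal/mol; at 1.0 kcal/mol apart the two are too close to call.

Between electronic energy and free energy the two barriers move by +13.0 kcal/mol (the hydrogen member) and +14.0 kcal/mol (the methyl member): the gap (the methyl member's barrier less the hydrogen member's) goes from -2.0 kcal/mol to -1.0 kcal/mol and so moves by 1.0 kcal/mol.

Across 32 counted pairs of 31 reactions in this class, a barrier's move has a median size of 13.7 kcal/mol, a gap's move one of 0.7 kcal/mol, and eight of ten gaps move by no more than 1.2 kcal/mol; the order that is called in electronic energy, in 23 pairs, stands in free energy in 17, is turned round in none and is too close to call in 6; this pair is one of those counted.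

As for a further pair of this class, the gap in electronic energy carries over to free energy as it is, within 1.2 kcal/mol in eight cases of ten; the barriers themselves move at least twice as far: 13.7 kcal/mol in the median against 0.7 kcal/mol; how true the harmonic treatment is lies outside these numbers.

For this pair the gap's move is 1.0 kcal/mol: within the 1.2 kcal/mol that covers eight cases of ten; the order of the two is called in electronic energy and too close to call in free energy.

How often such an estimate holds was counted on some computed cases of the class; for further cases it may hold less often.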